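`C[C:6](/[CH:5]=[C:1](/c1cccc(C(F)(F)F)c1)[CH:4]=[CH2:7])=[C:8]=O`

The question is this: for five members of one ring closure that differ in the group on C1, how high is the barrier, and which other computed quantities can be set beside it, member by member?

C1 bears the aryl group that varies, and it stands in the chain between C5 and C4. C6, next to C5, bears a methyl group and is double bonded to C8. C8 carries the oxygen through a double bond, which gives a cumulated unit running from C6 through C8 to the oxygen. C4 and C5 each bear one hydrogen, and C7 is a methylene end double bonded to C4. Read along the chain, the atoms run C7, C4, C1, C5, C6, C8, and the two ends of that chain are the atoms that meet.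

The reaction of the 3-(trifluoromethyl)phenyl member, drawn with its labels, is `C[C:6](/[CH:5]=[C:1](/c1cccc(C(F)(F)F)c1)[CH:4]=[CH2:7])=[C:8]=O>>C[C:6]1=[CH:5][C:1](c2cccc(C(F)(F)F)c2)=[CH:4][CH2:7][C:8]1=O`. C8-C7 forms, and no bond breaks as drawn. C6-C5 rises to a double bond, and C1-C4 rises to a double bond. C8-C6 drops to a single bond, C5-C1 drops to a single bond, and C4-C7 drops to a single bond. The product `C[C:6]1=[CH:5][C:1](c2cccc(C(F)(F)F)c2)=[CH:4][CH2:7][C:8]1=O` holds a ring of six carbon atoms. In that product C8 carries the oxygen, C6 carries the methyl group, and C7 is a methylene unit between C4 and C8. All five members share this change of bonds.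

The difference lies in the aryl group alone. Its point of attachment, C1, is two bonds from C7 through C4 and three bonds from C8 through C5 and C6. The reactants are `C=C/C(=C\C(C)=C=O)c1cccc(C(F)(F)F)c1` for the 3-(trifluoromethyl)phenyl member, `C=C/C(=C\C(C)=C=O)c1ccccc1OC` for the 2-methoxyphenyl member, `C=C/C(=C\C(C)=C=O)c1ccc([N+](=O)[O-])cc1` for the 4-nitrophenyl member, `C=C/C(=C\C(C)=C=O)c1cccc(C#N)c1` for the 3-cyanophenyl member and `C=C/C(=C\C(C)=C=O)c1c(F)c(F)c(F)c(F)c1F` for the pentafluorophenyl member.

As drawn, these fall into two sets by the place of the groups on the aryl ring. The 2-methoxyphenyl and pentafluorophenyl members carry a group on an aryl carbon directly next to the one bonded to C1: the 2-methoxyphenyl member has a methoxy group on one such carbon, and the pentafluorophenyl member has a fluorine on both. The 3-(trifluoromethyl)phenyl, 3-cyanophenyl and 4-nitrophenyl members have hydrogen on both of those carbons. Their one group stands one carbon along from there in the 3-(trifluoromethyl)phenyl and 3-cyanophenyl members, and on the carbon opposite the point of attachment in the 4-nitrophenyl member.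

How high, then, is the barrier in each member, and do these two sets show up in it? Energies are given in electronic energy at ωB97M-V/def2-TZVP//B3LYP-D3(BJ)/def2-SVP in the gas phase, unless something else is named, and a barrier is counted from the minimum at the reactant end of the path. In rising order of the barrier in electronic energy above the minimum at the reactant end of the path at ωB97M-V/def2-TZVP//B3LYP-D3(BJ)/def2-SVP in the gas phase: the 2-methoxyphenyl member, 8.9 kcal/mol, and the pentafluorophenyl member, 9.0 kcal/mol, about the same; the 3-(trifluoromethyl)phenyl member, 10.1 kcal/mol, and the 3-cyanophenyl member, 10.1 kcal/mol, and the 4-nitrophenyl member, 10.1 kcal/mol, about the same. The series spans a range of 1.2 kcal/mol between the lowest and the highest value of the barrier in electronic energy above the minimum at the reactant end of the path at ωB97M-V/def2-TZVP//B3LYP-D3(BJ)/def2-SVP in the gas phase in the series.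

What do the transition states look like? Charges are IAO charges and bond orders are Wiberg bond orders in the IAO basis, at B3LYP-D3(BJ)/def2-SVP. How far has the path come at the saddle point? The transition state is early in all five members.

The new bond is C8-C7, and the first quantity to ask about is the distance between its two atoms. The optimised structures have C8-C7 at 2.23 Å at the transition state of the 3-(trifluoromethyl)phenyl member, C8-C7 at 2.23 Å at the transition state of the 2-methoxyphenyl member and C8-C7 at 2.23 Å at the transition state of the 4-nitrophenyl member. The two remaining members have C8-C7 at 2.23 Å at the transition state of the 3-cyanophenyl member and C8-C7 at 2.24 Å at the transition state of the pentafluorophenyl member.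

Next come the atoms that meet, one at a time. What charge does C8, the carbon bearing the oxygen, carry? In the calculation the members show a charge of 0.39 e on C8 at the transition state of the 3-(trifluoromethyl)phenyl member, a charge of 0.39 e on C8 at the transition state of the 2-methoxyphenyl member and a charge of 0.40 e on C8 at the transition state of the 4-nitrophenyl member. The two remaining members come to a charge of 0.39 e on C8 at the transition state of the 3-cyanophenyl member and a charge of 0.40 e on C8 at the transition state of the pentafluorophenyl member. And what charge does the methylene end C7 carry? The computed structures have a charge of -0.32 e on C7 at the transition state of the 3-(trifluoromethyl)phenyl member, a charge of -0.32 e on C7 at the transition state of the 2-methoxyphenyl member and a charge of -0.32 e on C7 at the transition state of the 4-nitrophenyl member. The two remaining members have a charge of -0.32 e on C7 at the transition state of the 3-cyanophenyl member and a charge of -0.32 e on C7 at the transition state of the pentafluorophenyl member.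

What remains is the energy of the whole step, from the open chain to the closed ring, member by member. For `C=C/C(=C\C(C)=C=O)c1cccc(C(F)(F)F)c1` going to `CC1=CC(c2cccc(C(F)(F)F)c2)=CCC1=O`, the calculation finds a reaction energy of -33.3 kcal/mol in electronic energy between the minima at the two ends of the path at ωB97M-V/def2-TZVP//B3LYP-D3(BJ)/def2-SVP in the gas phase for the 3-(trifluoromethyl)phenyl member. The ring closure to `COc1ccccc1C1=CCC(=O)C(C)=C1` comes out with a reaction energy of -34.3 kcal/mol in electronic energy between the minima at the two ends of the path at ωB97M-V/def2-TZVP//B3LYP-D3(BJ)/def2-SVP in the gas phase for the 2-methoxyphenyl member. The product `CC1=CC(c2ccc([N+](=O)[O-])cc2)=CCC1=O` forms with a reaction energy of -33.0 kcal/mol in electronic energy between the minima at the two ends of the path at ωB97M-V/def2-TZVP//B3LYP-D3(BJ)/def2-SVP in the gas phase for the 4-nitrophenyl member. Closing the ring to `CC1=CC(c2cccc(C#N)c2)=CCC1=O` comes with a reaction energy of -33.2 kcal/mol in electronic energy between the minima at the two ends of the path at ωB97M-V/def2-TZVP//B3LYP-D3(BJ)/def2-SVP in the gas phase for the 3-cyanophenyl member. The step to `CC1=CC(c2c(F)c(F)c(F)c(F)c2F)=CCC1=O` carries a reaction energy of -34.0 kcal/mol in electronic energy between the minima at the two ends of the path at ωB97M-V/def2-TZVP//B3LYP-D3(BJ)/def2-SVP in the gas phase for the pentafluorophenyl member.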